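Two bonds have to be made in `CC(C)[C:1]#[N+:9][O-:4].Cl[C:8]#[CH:6]>>CC(C)[c:1]1[n:9][o:4][c:8](Cl)[cH:6]1`: C1-C6 and O4-C8, and none has to be cut. What stands at the end? A ring of five atoms, C1, N9, O4, C8 and C6, with the isopropyl group on C1 and chlorine on C8. The step drawn here, read from left to right, is a 1,3-dipolar cycloaddition of a nitrile oxide to an alkyne.

How high is the barrier of this step? In which kind of energy, and counted from where? One convention has to be fixed at the start: unless something else is named, barriers are counted from the separated molecules and given in electronic energy, in the gas phase, at ωB97M-V/def2-TZVP//B3LYP-D3(BJ)/def2-SVP. On that convention the step has a barrier of 15.3 kcal/mol in electronic energy above the separated molecules at ωB97M-V/def2-TZVP//B3LYP-D3(BJ)/def2-SVP in the gas phase.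

Is a bare electronic energy the whole answer? A sceptic checks each further term in turn. Does zero-point energy alter the count? Once it is included, the step has a barrier of 15.6 kcal/mol in electronic energy with zero-point energy above the separated molecules at ωB97M-V/def2-TZVP//B3LYP-D3(BJ)/def2-SVP in the gas phase. And enthalpy? The calculation places the step at a barrier of 15.1 kcal/mol in enthalpy above the separated molecules at ωB97M-V/def2-TZVP//B3LYP-D3(BJ)/def2-SVP in the gas phase.

Free energy is the next kind to ask about. Here the step has a barrier of 26.2 kcal/mol in free energy (harmonic, 1 atm) above the separated molecules at ωB97M-V/def2-TZVP//B3LYP-D3(BJ)/def2-SVP in the gas phase. At the level of the geometry, the barrier, counted from the separated molecules, rises by 10.9 kcal/mol when free energy (harmonic, 1 atm) takes the place of electronic energy at B3LYP-D3(BJ)/def2-SVP in the gas phase.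

And the treatment of low modes? The treatment after Grimme gives each vibration an entropy between that of a harmonic oscillator and that of a free rotor, the closer to the rotor the softer the vibration, while zero-point energy and enthalpy stay harmonic. Applied to this saddle point, it brings a barrier of 26.7 kcal/mol in free energy (low modes after Grimme, 1 atm) above the separated molecules at ωB97M-V/def2-TZVP//B3LYP-D3(BJ)/def2-SVP in the gas phase.

Does the standard state enter as well? With the harmonic treatment the step then has a barrier of 24.3 kcal/mol in free energy (harmonic, 1 M) above the separated molecules at ωB97M-V/def2-TZVP//B3LYP-D3(BJ)/def2-SVP in the gas phase. With the treatment after Grimme it has a barrier of 24.8 kcal/mol in free energy (low modes after Grimme, 1 M) above the separated molecules at ωB97M-V/def2-TZVP//B3LYP-D3(BJ)/def2-SVP in the gas phase.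

From where is all this counted? Every barrier so far starts from the separated molecules. The two partners also form a complex, and that minimum offers a second zero. Counted from it, the step has a barrier of 18.3 kcal/mol in electronic energy above the complex of the two partners at ωB97M-V/def2-TZVP//B3LYP-D3(BJ)/def2-SVP in the gas phase. In free energy, the same minimum gives a barrier of 20.1 kcal/mol in free energy (low modes after Grimme, 1 atm) above the complex of the two partners at ωB97M-V/def2-TZVP//B3LYP-D3(BJ)/def2-SVP in the gas phase. How far apart do the two zeros lie? Counted from the complex of the two partners the barrier in electronic energy at B3LYP-D3(BJ)/def2-SVP in the gas phase is 4.1 kcal/mol higher than counted from the separated molecules. Keep basis-set superposition in mind: with a double-zeta basis, partners that sit close use each other's basis functions, so the complex and the saddle point both come out a few kcal/mol too low relative to the separated molecules.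

Where does the step lead? The path ends with a reaction energy that comes to -85.3 kcal/mol in electronic energy between the minima at the two ends of the path at ωB97M-V/def2-TZVP//B3LYP-D3(BJ)/def2-SVP in the gas phase. It also shows a reaction energy that comes to -80.8 kcal/mol in electronic energy between the minima at the two ends of the path at B3LYP-D3(BJ)/def2-SVP in the gas phase.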